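In this case the forecaster could see the structures of the two molecules and of the product, the bonds that change, the level, the medium and what was asked. It could see no number from the calculation: no energy, no distance and no bond order. The reaction as drawn is `O=c1o[cH:1][cH:4][cH:8][cH:7]1.C[C:9](C=O)=[CH2:2]>>C[C@@:9]1(C=O)[C@H:1]2OC(=O)[C@H:7]([CH:8]=[CH:4]2)[CH2:2]1`.

As drawn, from left to right, this step is a Diels-Alder reaction of a 2-pyrone with an alkene.

Partner A is `O=c1[cH:7][cH:8][cH:4][cH:1]o1`, which bears C1, C4, C7 and C8, and partner B is `[CH2:2]=[C:9](C)C=O`, which bears C2 and C9.

Partner A is a six-membered ring that holds one oxygen and a carbonyl group. Its ring carbons C1, C4, C8 and C7 run from the carbon beside the ring oxygen to the carbon beside the carbonyl carbon. In partner B, C9 carries the methyl group and the aldehyde group, and C2 is the methylene end of the alkene. Two bonds form, C7-C2 and C1-C9, and they close a ring through C1, C4, C8, C7, C2 and C9. The ring oxygen and the carbonyl carbon stay in place as a bridge between C1 and C7. As drawn, C8-C4 rises to a double bond, while C7-C8, C4-C1 and C2-C9 each drop to a single bond.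

The forecaster reasoned that the open methylene end C2 should take up its new bond readily. It judged that a bond to C9 would be resisted by the methyl and aldehyde groups on that carbon. The forecaster expected C7-C2 to be the shorter of the two forming bonds and C1-C9 the longer one. On the energy, the forecaster argued that partner A would have to give up much of its ring delocalization. It also assumed that the aldehyde group would activate partner B only in part. Both points should weigh on the barrier above the complex of the two partners. With one forming bond short and the other long, the forecaster concluded that overall bond formation would be intermediate and the transition state central.

The optimised saddle point answers the question of distances, and the bond at the methylene end comes up for inspection here. The structure has a C7-C2 distance of 2.01 Å at the transition state. The forecast of 2.10 Å for C7-C2 came out 0.09 Å too long, which counts as a hit. For the other new bond, the computed geometry has a C1-C9 distance of 2.43 Å. The forecast of 2.55 Å for C1-C9 came out 0.12 Å too long, which counts as a hit. For comparison, the path closes with a C7-C2 distance of 1.56 Å at the product end of the path and a C1-C9 distance of 1.57 Å.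

Distances alone leave open how far the electrons have moved. Bond orders are Wiberg bond orders in the IAO basis and charges are IAO charges, at B3LYP-D3(BJ)/def2-SVP. The two new bonds stand at a bond order of 0.51 for C7-C2 at the transition state and a bond order of 0.26 for C1-C9. Around the ring of partner A, the same structure has a bond order of 1.48 for C8-C4, a bond order of 1.29 for C7-C8 and a bond order of 1.39 for C4-C1. The alkene of partner B shows a bond order of 1.35 for C2-C9.

How far, then, has the reaction come at the saddle point? C7-C2 has covered 52% of the way to its product bond order, and C1-C9 has covered 28% of the way to its product bond order. On average the two forming bonds stand at 40% of their change in bond order, and the calculation assigns a synchronicity of 0.70 at the transition state. The blind forecast that the transition state would be central holds: the transition state is central. Along the path C7-C2 changes before C1-C9, and the path has a single stage. Charge passes between the molecules on the way: partner A has given up 0.08 e of charge at the transition state, and partner B has taken up 0.08 e of charge at the transition state.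

The energies remain. What follows is free energy (harmonic, 1 atm) at ωB97M-V/def2-TZVP on geometries from B3LYP-D3(BJ)/def2-SVP in the gas phase, with each barrier counted from the complex of the two partners, wherever nothing else is named. For the step as a whole, the computed value is a -15.4 kcal/mol reaction energy at ωB97M-V/def2-TZVP//B3LYP-D3(BJ)/def2-SVP in the gas phase, in free energy (harmonic, 1 atm), between the minima at the two ends of the path. The height of the barrier comes next. One set of structures, the saddle point and the minima on both sides as optimised at B3LYP-D3(BJ)/def2-SVP, gives a barrier in free energy (harmonic, 1 atm) above the complex of the two partners in the gas phase of 23.2 kcal/mol at B3LYP-D3(BJ)/def2-SVP, 23.6 kcal/mol at M06-2X/6-31G(d), 27.4 kcal/mol at ωB97X-D/6-311+G(d,p), 28.4 kcal/mol at ωB97X-D/def2-TZVP and 26.5 kcal/mol at ωB97M-V/def2-TZVP. The blind forecast of 28.0 kcal/mol for the barrier in free energy (harmonic, 1 atm) above the complex of the two partners at ωB97M-V/def2-TZVP//B3LYP-D3(BJ)/def2-SVP in the gas phase came out 1.5 kcal/mol too high, which counts as a hit.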